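The alkene of `[CH2:1]=[CH:10]C(=O)c1ccco1` has two different ends. C1 is a bare methylene end, while C10 carries a ketone carbonyl group whose other side is joined to a furan ring. The oxidant `[O:6]=[C:2]([O:3][OH:9])C(F)(F)F` bears a trifluoromethyl group on C2, and C2 also holds the doubly bonded O6 and the peroxide chain through O3. At the end of that chain stands O9, which carries H9.

The step as drawn is `O=C(c1ccco1)[CH:10]=[CH2:1].FC(F)(F)[C:2](=[O:6])[O:3][OH:9]>>O=C(c1ccco1)[C@H:10]1[CH2:1][O:9]1.FC(F)(F)[C:2]([OH:6])=[O:3]`.

The step drawn here, read from left to right, is an epoxidation of an alkene by a peracid (the Prilezhaev reaction).

Three bonds must form: C1-O9, C10-O9 and H9-O6. Two must break: O9-H9 and O9-O3. In the same drawing C1-C10 drops to a single bond, C2-O6 drops to a single bond, and O3-C2 rises to a double bond. The new ring of the epoxide holds three atoms.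

From the structures one would expect two effects to oppose each other. The forecaster reasoned that the trifluoromethyl group would make O9 a better electrophile and lower the barrier. It reasoned that the ketone would leave the alkene electron-poor and slow an electrophilic attack. The forecaster thought that the furan ring would ease that deactivation. The forecaster judged that the barrier would end above that for a simple alkene with the same peracid. The forecaster argued that losing a weak oxygen-oxygen single bond and gaining two strong carbon-oxygen bonds should make the step downhill.

The setting, unless another is named: electronic energy, ωB97M-V/def2-TZVP//B3LYP-D3(BJ)/def2-SVP, the gas phase, with a barrier measured from the separated molecules.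

For the height of the saddle point, the calculation gives a 21.0 kcal/mol barrier above the separated molecules, in electronic energy at ωB97M-V/def2-TZVP//B3LYP-D3(BJ)/def2-SVP in the gas phase.

The blind forecast of 15.0 kcal/mol for the barrier in electronic energy above the separated molecules at ωB97M-V/def2-TZVP//B3LYP-D3(BJ)/def2-SVP in the gas phase turned out 6.0 kcal/mol too low.

Zero-point energy is the vibrational energy that a molecule retains even in its lowest vibrational state. With that term included, the saddle point stands at a 21.0 kcal/mol barrier above the separated molecules, in electronic energy with zero-point energy at ωB97M-V/def2-TZVP//B3LYP-D3(BJ)/def2-SVP in the gas phase. Enthalpy is the next kind of energy, and its value is a 21.0 kcal/mol barrier above the separated molecules, in enthalpy at ωB97M-V/def2-TZVP//B3LYP-D3(BJ)/def2-SVP in the gas phase. Passing to free energy, the computed result is a 31.4 kcal/mol barrier above the separated molecules, in free energy (harmonic, 1 atm) at ωB97M-V/def2-TZVP//B3LYP-D3(BJ)/def2-SVP in the gas phase. At B3LYP-D3(BJ)/def2-SVP in the gas phase, free energy (harmonic, 1 atm) in place of electronic energy raises the barrier, counted from the separated molecules, by 10.4 kcal/mol. The treatment of the low modes enters with a 33.8 kcal/mol barrier above the separated molecules, in free energy (low modes after Grimme, 1 atm) at ωB97M-V/def2-TZVP//B3LYP-D3(BJ)/def2-SVP in the gas phase. The standard state is the remaining choice, and it brings a 29.5 kcal/mol barrier above the separated molecules, in free energy (harmonic, 1 M) at ωB97M-V/def2-TZVP//B3LYP-D3(BJ)/def2-SVP in the gas phase. Both choices applied at once yield a 31.9 kcal/mol barrier above the separated molecules, in free energy (low modes after Grimme, 1 M) at ωB97M-V/def2-TZVP//B3LYP-D3(BJ)/def2-SVP in the gas phase.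

The step leads on to its products. It shows a -55.6 kcal/mol reaction energy between the minima at the two ends of the path, in electronic energy at ωB97M-V/def2-TZVP//B3LYP-D3(BJ)/def2-SVP in the gas phase. It also carries a -54.7 kcal/mol reaction energy between the minima at the two ends of the path, in electronic energy at B3LYP-D3(BJ)/def2-SVP in the gas phase. The calculation adds a -49.8 kcal/mol reaction energy between the separate, relaxed molecules of the two sides, in electronic energy at ωB97M-V/def2-TZVP//B3LYP-D3(BJ)/def2-SVP in the gas phase.

The blind forecast of -50.0 kcal/mol for the reaction energy in electronic energy between the separate, relaxed molecules of the two sides at ωB97M-V/def2-TZVP//B3LYP-D3(BJ)/def2-SVP in the gas phase turned out 0.2 kcal/mol too low, which counts as a hit.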